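`C[S@:6](=[O:1])[C@:7](C)(c1ccc(C(F)(F)F)cc1)[CH3:4]`

The bonds on our board are H4-O1, which has to form, and H4-C4 and C7-S6, which have to break, and the step that asks for them is `C[S@:6](=[O:1])[C@:7](C)(c1ccc(C(F)(F)F)cc1)[CH3:4]>>C[S:6][OH:1].C[C:7](c1ccc(C(F)(F)F)cc1)=[CH2:4]`. The step drawn here, read from left to right, is a sulfoxide syn elimination.

Let us read the left-hand structure slowly. S6 carries a methyl group, the oxygen O1 and the carbon C7. C7 carries a methyl group, the carbon C4 and a benzene ring that bears a trifluoromethyl group. C4 is a methyl carbon, and H4 is one of its hydrogens. So H4 has to pass from C4 to O1, and S6 has to leave C7. On the right, O1 carries the former H4 and stays on S6, and S6 keeps its methyl group: that product is `CSO`. The other product is `[CH2:4]=[C:7](C)c1ccc(C(F)(F)F)cc1`. There C4-C7 rises to a double bond, while in the first product S6-O1 drops to a single bond. No formal charge appears on either side as drawn.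

The saddle point and the minima on both sides were optimised at B3LYP-D3(BJ)/def2-SVP. Every other level here is a single point on those geometries: M06-2X/6-311+G(d,p), PBE0-D3(BJ)/def2-TZVP and ωB97X-D/def2-SVP. That leaves three questions on the board. How high is the barrier at the geometry's own level? How far from that number does each single point stand? And what reaction energy does each level give for the two sides of the step?

The setting, unless another is named: electronic energy, B3LYP-D3(BJ)/def2-SVP, the gas phase; a barrier is measured from the reactant at its lowest located minimum. We take the shifts now, one level at a time, as the calculation has them. For the first of the single points, from B3LYP-D3(BJ)/def2-SVP to M06-2X/6-311+G(d,p)//B3LYP-D3(BJ)/def2-SVP the barrier, counted from the reactant at its lowest located minimum, rises by 8.9 kcal/mol; both barriers are in electronic energy in the gas phase. For the second, from B3LYP-D3(BJ)/def2-SVP to PBE0-D3(BJ)/def2-TZVP//B3LYP-D3(BJ)/def2-SVP the barrier, counted from the reactant at its lowest located minimum, rises by 10.0 kcal/mol; both barriers are in electronic energy in the gas phase. For the third, from B3LYP-D3(BJ)/def2-SVP to ωB97X-D/def2-SVP//B3LYP-D3(BJ)/def2-SVP the barrier, counted from the reactant at its lowest located minimum, rises by 6.6 kcal/mol; both barriers are in electronic energy in the gas phase.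

With the shifts written down, we turn to the barriers themselves, in the same order of levels, behind the geometry's own. In the calculation, keeping the structures of the saddle point and of the minima on both sides as B3LYP-D3(BJ)/def2-SVP gave them, the barrier in electronic energy above the reactant at its lowest located minimum in the gas phase is 19.8 kcal/mol at B3LYP-D3(BJ)/def2-SVP, 28.7 kcal/mol at M06-2X/6-311+G(d,p), 29.8 kcal/mol at PBE0-D3(BJ)/def2-TZVP and 26.4 kcal/mol at ωB97X-D/def2-SVP.

Now the reaction energies, in the same order. The geometry's own level comes with a 12.3 kcal/mol reaction energy at B3LYP-D3(BJ)/def2-SVP in the gas phase, in electronic energy, between the separate, relaxed molecules of the two sides. Beside it we write a 10.3 kcal/mol reaction energy at M06-2X/6-311+G(d,p)//B3LYP-D3(BJ)/def2-SVP in the gas phase, in electronic energy, between the separate, relaxed molecules of the two sides. The next entry on the board is a 22.0 kcal/mol reaction energy at PBE0-D3(BJ)/def2-TZVP//B3LYP-D3(BJ)/def2-SVP in the gas phase, in electronic energy, between the separate, relaxed molecules of the two sides. The list closes with a 12.2 kcal/mol reaction energy at ωB97X-D/def2-SVP//B3LYP-D3(BJ)/def2-SVP in the gas phase, in electronic energy, between the separate, relaxed molecules of the two sides. Outside that comparison, ωB97M-V/def2-TZVP, which benchmarks usually find more accurate, gives this step a barrier of 34.4 kcal/mol and a reaction energy of +18.2 kcal/mol on the same geometries.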